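`C[NH:5][CH2:4]/[N:6]=[C:7](/N)O`

Two bonds carry this step: N5-C7 forms and C4-N5 breaks. In the reactant `C[NH:5][CH2:4]/[N:6]=[C:7](/N)O` the methylamino nitrogen N5 is attached to the methylene carbon C4, C4 is attached to N6, and N6 is doubly bonded to C7, the carbon that also bears an amino group and a hydroxyl group. In the product `C[NH:5][C:7](N)(O)[N:6]=[CH2:4]` N5 is attached to C7. C7 is then bonded to four single-bond partners: N5, N6, the amino nitrogen and the hydroxyl oxygen. The drawn structures show two further adjustments. C7-N6 drops to a single bond, and C4-N6 rises to a double bond, which leaves C4 as a terminal methylene end on the imine nitrogen. The methylamino group thus migrates from one neighbour of N6 to the other, while N6 keeps both of its carbon partners. At the saddle point the reacting atoms C4, N5, C7 and N6 form a ring of four atoms. The saddle point and the minima on both sides of it were optimised at B3LYP-D3(BJ)/def2-SVP, and every other level enters as a single point on those structures. How high is the barrier for this migration, and by how much does the number differ between the levels applied to it? A convention comes ahead of any energy: barriers are counted from the minimum at the reactant end of the path; unless something else is named they are given in electronic energy, in the gas phase, at B3LYP-D3(BJ)/def2-SVP. For the geometry's own level the calculation finds a 70.1 kcal/mol barrier in electronic energy above the minimum at the reactant end of the path at B3LYP-D3(BJ)/def2-SVP in the gas phase. The product end of the path is described by a reaction energy of 21.6 kcal/mol in electronic energy between the minima at the two ends of the path at B3LYP-D3(BJ)/def2-SVP in the gas phase. What remains when the dispersion term is left out? The single points then yield a 71.0 kcal/mol barrier in electronic energy above the minimum at the reactant end of the path at B3LYP/def2-SVP//B3LYP-D3(BJ)/def2-SVP in the gas phase, accompanied by a reaction energy of 21.9 kcal/mol in electronic energy between the minima at the two ends of the path at B3LYP/def2-SVP//B3LYP-D3(BJ)/def2-SVP in the gas phase. As for the size of that term, at B3LYP-D3(BJ)/def2-SVP, in electronic energy, the D3(BJ) dispersion term moves the barrier, counted from the minimum at the reactant end of the path, by 0.9 kcal/mol, which counts as about the same. The remaining level differs in functional and in basis set alike. Here the computed values are a 67.4 kcal/mol barrier in electronic energy above the minimum at the reactant end of the path at M06-2X/def2-TZVP//B3LYP-D3(BJ)/def2-SVP in the gas phase and a reaction energy of 18.7 kcal/mol in electronic energy between the minima at the two ends of the path at M06-2X/def2-TZVP//B3LYP-D3(BJ)/def2-SVP in the gas phase. Set against the geometry's own level, going from B3LYP-D3(BJ)/def2-SVP to M06-2X/def2-TZVP//B3LYP-D3(BJ)/def2-SVP, in electronic energy in the gas phase, lowers the barrier, counted from the minimum at the reactant end of the path, by 2.7 kcal/mol.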